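Look at `CO[C@H:8]([CH:5]=[CH2:9])[O:1][C:2]#[N:7]` and ask what a forecaster who sees only the drawing would think first. The forecaster thought of a shift around a ring of six atoms. You can follow that ring on the structure yourself: O1, C2, N7, C9, C5 and C8. As drawn, O1-C8 breaks and N7-C9 forms, and what you end up with is `CO/[CH:8]=[CH:5]/[CH2:9][N:7]=[C:2]=[O:1]`.

How did the forecast go on from there? The forecaster reasoned that the cyanate arrangement of atoms should lie high in energy against the isocyanate, so that the step should release a great deal of energy. It reasoned that the methoxy group on C8 would support positive character at that carbon as the bond to O1 stretches. The forecaster argued that the enol ether in the product should add further driving force. From such a release of energy the forecaster inferred that the transition state should be early. It expected the breaking bond to be stretched at that point, and it expected the forming bond to be the longer of the two. For the barrier the forecaster expected a value pulled down by the methoxy group on C8.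

Now to the optimised saddle point, beginning with geometry. What is the starting length of the bond that breaks? The path begins with O1-C8 at 1.52 Å at the reactant end of the path. At the top of the path the calculation finds O1-C8 at 2.08 Å at the transition state. On this distance, the forecast of 2.05 Å for O1-C8 came out 0.03 Å too short, which counts as a hit.

And the other end of the ring? The same structure has N7-C9 at 2.64 Å, against N7-C9 at 1.45 Å at the product end of the path. The blind forecast of 2.25 Å for N7-C9 at the transition state came out 0.39 Å too short.

You may ask which motion carries the molecule over the top. The saddle point has a single imaginary frequency of 168i cm-1, and in that motion N7-C9 makes up 53% of the stretching of the two forming and breaking bonds in the imaginary mode.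

Lengths are one gauge of how far each bond has come; bond orders are another. A word on definitions: bond orders are Wiberg bond orders in the IAO basis and charges are IAO charges, at B3LYP-D3(BJ)/def2-SVP. By that gauge O1-C8 has made 63% of its change in bond order at the transition state, while N7-C9 has made 11% of its change in bond order. Put side by side, at the transition state, N7-C9 is less advanced than O1-C8. The two carbon-carbon bonds of the allyl part show a bond order of 1.24 for C8-C5 at the transition state and a bond order of 1.70 for C5-C9. What does the average say? Here on average the two forming and breaking bonds stand at 37% of their change in bond order. As to where the saddle point lies along the path, the blind forecast that the transition state would be early holds: the saddle point is early.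

The charges at the two ends of the cyanate group can be followed as well. The oxygen goes from O1 with a charge of -0.33 e at the reactant end of the path to O1 with a charge of -0.45 e at the transition state. The nitrogen goes from N7 with a charge of -0.32 e at the reactant end of the path to N7 with a charge of -0.43 e at the transition state.

That leaves the energies, and you need the convention for them: barriers are counted from the reactant at its lowest located minimum; unless something else is named they are given in electronic energy, in the gas phase, at PBE0-D3(BJ)/def2-SVP//B3LYP-D3(BJ)/def2-SVP. Across the whole step the computed result is a -31.6 kcal/mol reaction energy in electronic energy between the separate, relaxed molecules of the two sides at PBE0-D3(BJ)/def2-SVP//B3LYP-D3(BJ)/def2-SVP in the gas phase. How high is the climb? The saddle point stands for a barrier in electronic energy above the reactant at its lowest located minimum at PBE0-D3(BJ)/def2-SVP//B3LYP-D3(BJ)/def2-SVP in the gas phase that comes to 10.5 kcal/mol. For this height, the blind forecast of 20.0 kcal/mol for the barrier in electronic energy above the reactant at its lowest located minimum at PBE0-D3(BJ)/def2-SVP//B3LYP-D3(BJ)/def2-SVP in the gas phase came out 9.5 kcal/mol too high. PBE0-D3(BJ)/def2-SVP puts this step's reaction energy too low: on the same geometries ωB97M-V/def2-TZVP gives -23.2 kcal/mol.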